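Bonds to make and break, by atom label, straight from the drawing: `Cl[C:3]#[N+:1][O-:7].CC(=O)O[C:8]1=[CH:6]CCCC1>>CC(=O)O[C@:8]12CCCC[C@H:6]1[O:7][N:1]=[C:3]2Cl`. As drawn, from left to right, this step is a 1,3-dipolar cycloaddition of a nitrile oxide to an alkene.

On the left stand two molecules. The nitrile oxide `[O-:7][N+:1]#[C:3]Cl` is a three-atom unit: C3 is triple-bonded to N1, and N1 is bonded to O7. N1 carries the formal plus charge, O7 the formal minus charge. The alkene `CC(=O)O[C:8]1=[CH:6]CCCC1` is cyclohexenyl acetate, a six-membered carbon ring whose double bond is C8-C6. On the right stands one molecule, `CC(=O)O[C@:8]12CCCC[C@H:6]1[O:7][N:1]=[C:3]2Cl`, a bicycle in which a new five-membered ring shares the C8-C6 bond with the six-membered carbon ring.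

C3-C8 forms and O7-C6 forms: these are the two new bonds, and each joins one end of the three-atom unit to one end of the alkene. No pair of bonded atoms comes apart in this drawing. C8-C6 drops to a single bond. C3-N1 is drawn triple on the left and double on the right. The product is drawn with no formal charges on N1 and O7. At the reacting carbons, C3 carries the chlorine, C8 the acetate oxygen and C6 one hydrogen. The product is drawn with a defined configuration at both C8 and C6.

The level is B3LYP-D3(BJ)/def2-SVP in the gas phase, for geometries and harmonic frequencies too; in this class two molecules become one; for both reaction energies the reactant side's energy is taken off the product side's: a difference between the separate, relaxed molecules of the two sides. This step has an electronic reaction energy of -52.7 kcal/mol; with zero-point energy it stands at -48.7 kcal/mol: a correction of +4.0 kcal/mol. Zero-point energy is what vibrations hold even at absolute zero; two molecules end as one, so free motion has turned into further vibrations, and the product side holds more zero-point energy. Over all 22,029 computed steps in which two molecules become one, whatever their class, none larger than 28 non-hydrogen atoms, +4.5 kcal/mol is the median correction, and from +3.4 kcal/mol to +5.6 kcal/mol lie four in five; for a step whose class is not counted, that gives: electronic reaction energy plus 4.5 kcal/mol, margin 1.1 kcal/mol. That margin comes from the classes counted, most of them cycloadditions, and holds less often outside them. +3.8 kcal/mol is the median correction of 1,539 counted steps of this one class; four in five of them lie from +3.0 kcal/mol to +4.6 kcal/mol; this step lies inside that range. With the class known, add 3.8 kcal/mol to a further step's electronic reaction energy to get the one with zero-point energy, with a margin of 0.8 kcal/mol, as far as that range reaches from the median; it is the correction's spread that the margin measures: how accurate the reaction energy is at this level is another matter. For this step the count of molecules alone leads to -48.2 kcal/mol, the calculation to -48.7 kcal/mol: a gap of 0.5 kcal/mol, inside the count's margin of 1.1 kcal/mol. The class's rule on this step: -52.7 kcal/mol plus 3.8 kcal/mol gives -48.9 kcal/mol, 0.2 kcal/mol from the computed -48.7 kcal/mol, inside the class's margin of 0.8 kcal/mol; on this step the class's rule is the closer of the two. On the same geometries the more reliable ωB97M-V/def2-TZVP gives this step an electronic reaction energy of -60.0 kcal/mol.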